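`[CH:3]#[N+:7][CH2-:5].C[C:2]#[C:9]C1CCCC1`

Notes to self. In the first molecule, C3 carries one hydrogen and a triple bond to the positively charged N7. C5, on the other side of N7, is a methylene end with the formal negative charge. In the second molecule, C2 carries a methyl group and C9 carries a cyclopentyl ring. The step as drawn: `[CH:3]#[N+:7][CH2-:5].C[C:2]#[C:9]C1CCCC1>>C[C:2]1=[C:9](C2CCCC2)[CH2:5][N:7]=[CH:3]1`. The step drawn here, read from left to right, is a 1,3-dipolar cycloaddition of a nitrile ylide to an alkyne. C3-C2 and C5-C9 are the two new bonds. The product holds a five-membered ring with one nitrogen in it, a double bond between the two former alkyne carbons, a carbon-nitrogen double bond and a ring methylene.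

How high should the climb be? From the structures alone, the forecaster reasoned that a nitrile ylide would be among the most reactive dipoles. It thought the bent dipole would lose little in distortion on the way to the saddle point. The forecaster pictured C5 as a carbanionic end with a high-lying filled orbital. The alkyne should gain no electronic push from its two alkyl groups. The forecaster expected C9 to pay some cost for its cyclopentyl ring on meeting the dipole. It judged that the two alkyl groups would put the barrier somewhat above that of a terminal alkyne.

Next, the far end of the path. The forecaster reasoned that pi bonds of the alkyne and the ylide would give way to two new carbon-carbon sigma bonds. It argued that a high-energy dipole would be consumed. The forecaster concluded that the step should run strongly downhill.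

Now the calculation. The setting, unless another is named: electronic energy, ωB97M-V/def2-TZVP//B3LYP-D3(BJ)/def2-SVP, the gas phase, with a barrier measured from the separated molecules. How high is the saddle point? The calculation arrives at a barrier that comes to 11.8 kcal/mol in electronic energy above the separated molecules at ωB97M-V/def2-TZVP//B3LYP-D3(BJ)/def2-SVP in the gas phase. The blind forecast of 9.0 kcal/mol for the barrier in electronic energy above the separated molecules at ωB97M-V/def2-TZVP//B3LYP-D3(BJ)/def2-SVP in the gas phase lies 2.8 kcal/mol under the calculated value.

Same structures, other methods, side by side for my notes. With the saddle point and the minima on both sides kept as optimised at B3LYP-D3(BJ)/def2-SVP, the barrier in electronic energy above the separated molecules in the gas phase comes to 9.5 kcal/mol at B3LYP-D3(BJ)/def2-SVP, 14.8 kcal/mol at B3LYP/6-31G(d), 10.0 kcal/mol at M06-2X/6-31G(d), 13.5 kcal/mol at ωB97X-D/def2-TZVP and 11.8 kcal/mol at ωB97M-V/def2-TZVP. Three shifts from that row are worth writing down. First, set against B3LYP-D3(BJ)/def2-SVP, B3LYP/6-31G(d)//B3LYP-D3(BJ)/def2-SVP raises the barrier, counted from the separated molecules, by 5.3 kcal/mol; both barriers are in electronic energy in the gas phase. Second, set against B3LYP-D3(BJ)/def2-SVP, ωB97X-D/def2-TZVP//B3LYP-D3(BJ)/def2-SVP raises the barrier, counted from the separated molecules, by 4.0 kcal/mol; both barriers are in electronic energy in the gas phase. Third, set against B3LYP-D3(BJ)/def2-SVP, M06-2X/6-31G(d)//B3LYP-D3(BJ)/def2-SVP moves the barrier, counted from the separated molecules, by 0.5 kcal/mol: the two values count as about the same; both barriers are in electronic energy in the gas phase.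

Last, where the step leads. The path closes with a reaction energy of -88.2 kcal/mol in electronic energy between the minima at the two ends of the path at ωB97M-V/def2-TZVP//B3LYP-D3(BJ)/def2-SVP in the gas phase. The same path shows a reaction energy of -83.8 kcal/mol in electronic energy between the minima at the two ends of the path at B3LYP-D3(BJ)/def2-SVP in the gas phase. The step also comes with a reaction energy of -93.0 kcal/mol in electronic energy between the separate, relaxed molecules of the two sides at ωB97M-V/def2-TZVP//B3LYP-D3(BJ)/def2-SVP in the gas phase. The blind forecast of -78.0 kcal/mol for the reaction energy in electronic energy between the separate, relaxed molecules of the two sides at ωB97M-V/def2-TZVP//B3LYP-D3(BJ)/def2-SVP in the gas phase lies 15.0 kcal/mol over the calculated value.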